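Let us read this one together, straight from the drawing, and keep the labels in front of you: `COC(=O)[N-:8]/[N+:9](C)=[N:6]/C.CC(=O)O[CH:1]=[CH2:3]>>COC(=O)[N:8]1[N:9](C)[N:6](C)[C@H:1](OC(C)=O)[CH2:3]1`. On the left you have a chain of three nitrogens. N8 carries the methoxycarbonyl group and the formal negative charge. N9, in the middle of the chain, carries a methyl group and the formal positive charge. N6, at the other end, carries a methyl group of its own and is drawn double-bonded to N9. Now the second molecule. It has two carbons joined by a double bond: C1 carries the acetoxy group, attached through oxygen, and one hydrogen, while C3 is the methylene end.

As drawn, from left to right, this step is a 1,3-dipolar cycloaddition of an azimine to an alkene.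

Read across the arrow and you can list the changes yourself. N6-C1 forms, joining the nitrogen with the methyl group to the carbon with the acetoxy group. N8-C3 forms, joining the nitrogen with the methoxycarbonyl group to the methylene carbon. N6-N9 drops to a single bond. C1-C3 drops to a single bond. The formal charges drawn on the left are gone on the right. The product is drawn as a five-membered ring of three nitrogens in a row and two carbons, and every substituent stays on the atom that carried it. The calculation follows the endo transition state, and that is the path you will walk with me.

You need two conventions for everything that comes next. Barriers are counted from the complex of the two partners; unless something else is named they are given in electronic energy, in the gas phase, at B3LYP-D3(BJ)/def2-SVP. Charges are IAO charges and bond orders are Wiberg bond orders in the IAO basis.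

Put your eye on N6-C1 and N8-C3: at 2% of the stretch of the path in which the bonds change the electronic energy at B3LYP-D3(BJ)/def2-SVP in the gas phase is 7.8 kcal/mol above the complex of the two partners, with N6-C1 at 2.74 Å (bond order 0.05), N8-C3 at 2.60 Å (0.06).

Where does the transition state lie? The transition state lies at 52% of the stretch of the path in which the bonds change. Judged by how far the bond changes have come, the transition state is early.

How high does the transition state stand? The calculation finds a 17.6 kcal/mol barrier in electronic energy above the complex of the two partners at B3LYP-D3(BJ)/def2-SVP in the gas phase. Right beside it stands a 24.0 kcal/mol barrier in electronic energy above the complex of the two partners at ωB97M-V/def2-TZVP//B3LYP-D3(BJ)/def2-SVP in the gas phase. The path has a single stage.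

Now the other side of the transition state: where do N6-C1 and N8-C3 stand there? At 74% of the stretch of the path in which the bonds change the electronic energy at B3LYP-D3(BJ)/def2-SVP in the gas phase is 6.3 kcal/mol above the complex of the two partners, with N6-C1 at 1.91 Å (bond order 0.68), N8-C3 at 1.70 Å (0.79). At 74% of that stretch the path is not yet at its end: the energy there lies 34.3 kcal/mol above the minimum at the product end of the path. The calculation gives a reaction energy in electronic energy between the minima at the two ends of the path at B3LYP-D3(BJ)/def2-SVP in the gas phase that comes to -28.0 kcal/mol.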